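`C[C:9]1=[C:7](Cc2ccccc2)[C:4](=O)[C:5](=[O:2])[N:6]1C`

How high is the barrier for this step, and which number should I call the barrier?

Let us start with what the drawing shows. The reactant holds a five-membered ring with one nitrogen in it. C4 and C5 are neighbours, and each carries a carbonyl oxygen, O2 being the one on C5. C5 is bonded to N6, which bears a methyl group. N6 is also bonded to C9, which bears a second methyl group. C9 is double-bonded to C7, and C7 bears the benzyl group and closes the ring to C4.

Drawn out, the step is `C[C:9]1=[C:7](Cc2ccccc2)[C:4](=O)[C:5](=[O:2])[N:6]1C>>C/[C:9]([C:7](Cc1ccccc1)=[C:4]=O)=[N:6]\C.[C-:5]#[O+:2]`. N6-C5 breaks and C5-C4 breaks, and C5 leaves with O2. N6-C9 rises to a double bond, C4-C7 rises to a double bond, C5-O2 rises to a triple bond, and C7-C9 drops to a single bond. The step drawn here, read from left to right, is a loss of carbon monoxide from a pyrrole-2,3-dione to an imidoylketene.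

The forecaster reasoned that two sigma bonds would be lost, with only pi bonds and a strong triple bond gained. It thought that opening the ring and freeing a very stable molecule would help. It also thought that the ketene would cost energy and that the amide would be given up. On electronic energy it expected the step to be uphill. The forecaster pictured both ring bonds breaking in one concerted motion. It reasoned that this would demand thermal energy, and that the ring nitrogen and the ring double bond would ease it somewhat.

Before any figure, one convention: unless something else is named, an energy here is an electronic energy at ωB97M-V/def2-TZVP on geometries from B3LYP-D3(BJ)/def2-SVP in the gas phase, and a barrier is counted from the reactant at its lowest located minimum. The saddle point then stands at a 47.7 kcal/mol barrier in electronic energy above the reactant at its lowest located minimum at ωB97M-V/def2-TZVP//B3LYP-D3(BJ)/def2-SVP in the gas phase. On the height of this climb, the blind forecast of 46.0 kcal/mol for the barrier in electronic energy above the reactant at its lowest located minimum at ωB97M-V/def2-TZVP//B3LYP-D3(BJ)/def2-SVP in the gas phase came out 1.7 kcal/mol too low, which counts as a hit.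

That is the bare electronic figure, and other kinds of energy can be quoted for the same saddle point. The first correction brings a 44.2 kcal/mol barrier in electronic energy with zero-point energy above the reactant at its lowest located minimum at ωB97M-V/def2-TZVP//B3LYP-D3(BJ)/def2-SVP in the gas phase.

The enthalpy of activation is the heat content of the saddle point minus that of the reactant, with zero-point and thermal vibrational energy included. For this step it comes to a 45.0 kcal/mol barrier in enthalpy above the reactant at its lowest located minimum at ωB97M-V/def2-TZVP//B3LYP-D3(BJ)/def2-SVP in the gas phase.

The harmonic treatment of free energy yields a 42.9 kcal/mol barrier in free energy (harmonic, 1 atm) above the reactant at its lowest located minimum at ωB97M-V/def2-TZVP//B3LYP-D3(BJ)/def2-SVP in the gas phase. Moving the standard state yields a 42.9 kcal/mol barrier in free energy (harmonic, 1 M) above the reactant at its lowest located minimum at ωB97M-V/def2-TZVP//B3LYP-D3(BJ)/def2-SVP in the gas phase. Treating the low modes after Grimme brings a 43.3 kcal/mol barrier in free energy (low modes after Grimme, 1 atm) above the reactant at its lowest located minimum at ωB97M-V/def2-TZVP//B3LYP-D3(BJ)/def2-SVP in the gas phase. With the standard state moved again, we have a 43.3 kcal/mol barrier in free energy (low modes after Grimme, 1 M) above the reactant at its lowest located minimum at ωB97M-V/def2-TZVP//B3LYP-D3(BJ)/def2-SVP in the gas phase.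

Now the starting point of the count. The path begins at a minimum of its own, and from there the calculation has a 47.7 kcal/mol barrier in electronic energy above the minimum at the reactant end of the path at ωB97M-V/def2-TZVP//B3LYP-D3(BJ)/def2-SVP in the gas phase.

Last, where the step leads. The path ends with a 33.7 kcal/mol reaction energy in electronic energy between the minima at the two ends of the path at ωB97M-V/def2-TZVP//B3LYP-D3(BJ)/def2-SVP in the gas phase. The separated products come with a 34.0 kcal/mol reaction energy in electronic energy between the separate, relaxed molecules of the two sides at ωB97M-V/def2-TZVP//B3LYP-D3(BJ)/def2-SVP in the gas phase. The two path ends also have a 42.5 kcal/mol reaction energy in electronic energy between the minima at the two ends of the path at B3LYP-D3(BJ)/def2-SVP in the gas phase. The blind forecast of 14.0 kcal/mol for the reaction energy in electronic energy between the separate, relaxed molecules of the two sides at ωB97M-V/def2-TZVP//B3LYP-D3(BJ)/def2-SVP in the gas phase came out 20.0 kcal/mol too low.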